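`C[Se@@:6](=[O:7])[CH:3]1CC(C=O)(C=O)[CH2:4]1`

Start with the drawing. Selenium carries a methyl group and an oxygen, O7, and it sits on C3 of a four-membered carbon ring. Next to C3 stands C4, which carries H4 and is bonded to the ring carbon with the two formyl groups. The reaction as drawn is `C[Se@@:6](=[O:7])[CH:3]1CC(C=O)(C=O)[CH2:4]1>>C[Se:6][OH:7].O=CC1(C=O)C[CH:3]=[CH:4]1`. As drawn, from left to right, this step is a selenoxide syn elimination.

H4 goes from C4 to O7, so the H4-C4 bond breaks and the H4-O7 bond forms. The C3-Se6 bond breaks in the same step, Se6-O7 drops to a single bond, and C3-C4 rises to a double bond. Selenium leaves as `C[Se]O`, and the ring stays behind as `O=CC1(C=O)C=CC1`.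

From the structures alone, one would expect this step to come fairly easily. The forecaster reasoned that the bond from carbon to selenium was weak. It expected the ring to hold O7 and H4 close together from the start. It also thought that a double bond inside a four-membered ring would charge a price on the way up. The forecaster judged the two formyl groups to be spectators. For the whole step, the forecaster reasoned that the new oxygen-hydrogen bond and carbon-carbon double bond should outweigh the two bonds lost, and that the ring would eat into that gain. It expected the products to end below the reactant.

To put a number on the climb, here the level is ωB97M-V/def2-TZVP//B3LYP-D3(BJ)/def2-SVP in the gas phase, energies are told in electronic energy and a barrier is measured from the minimum at the reactant end of the path, save where something else is named. The calculation finds a barrier that comes to 27.3 kcal/mol in electronic energy above the minimum at the reactant end of the path at ωB97M-V/def2-TZVP//B3LYP-D3(BJ)/def2-SVP in the gas phase. The blind forecast of 22.0 kcal/mol for the barrier in electronic energy above the minimum at the reactant end of the path at ωB97M-V/def2-TZVP//B3LYP-D3(BJ)/def2-SVP in the gas phase lies 5.3 kcal/mol under the calculated value.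

Now take the same saddle point and count the energy in other ways. Take in the zero-point motion and the step shows a barrier that comes to 23.5 kcal/mol in electronic energy with zero-point energy above the minimum at the reactant end of the path at ωB97M-V/def2-TZVP//B3LYP-D3(BJ)/def2-SVP in the gas phase. The enthalpy of activation is the heat content of the saddle point minus that of the reactant, with vibrational and thermal motion counted in. On that footing the step has a barrier that comes to 23.4 kcal/mol in enthalpy above the minimum at the reactant end of the path at ωB97M-V/def2-TZVP//B3LYP-D3(BJ)/def2-SVP in the gas phase. Free energy comes next, with a barrier that comes to 23.6 kcal/mol in free energy (harmonic, 1 atm) above the minimum at the reactant end of the path at ωB97M-V/def2-TZVP//B3LYP-D3(BJ)/def2-SVP in the gas phase. A different handling of the soft vibrations brings a barrier that comes to 23.4 kcal/mol in free energy (low modes after Grimme, 1 atm) above the minimum at the reactant end of the path at ωB97M-V/def2-TZVP//B3LYP-D3(BJ)/def2-SVP in the gas phase. A switch of standard state gives a barrier that comes to 23.6 kcal/mol in free energy (harmonic, 1 M) above the minimum at the reactant end of the path at ωB97M-V/def2-TZVP//B3LYP-D3(BJ)/def2-SVP in the gas phase. With the soft vibrations handled the other way, that switch gives a barrier that comes to 23.4 kcal/mol in free energy (low modes after Grimme, 1 M) above the minimum at the reactant end of the path at ωB97M-V/def2-TZVP//B3LYP-D3(BJ)/def2-SVP in the gas phase.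

Next I keep the structures and change the method. One set of structures, the saddle point and the minima on both sides as optimised at B3LYP-D3(BJ)/def2-SVP, gives a barrier in electronic energy above the minimum at the reactant end of the path in the gas phase of 20.4 kcal/mol at B3LYP-D3(BJ)/def2-SVP, 25.1 kcal/mol at M06-2X/6-31G(d), 21.1 kcal/mol at PBE0-D3(BJ)/def2-SVP, 24.6 kcal/mol at ωB97X-D/def2-SVP and 27.3 kcal/mol at ωB97M-V/def2-TZVP. Taking the methods one at a time, set against B3LYP-D3(BJ)/def2-SVP, M06-2X/6-31G(d)//B3LYP-D3(BJ)/def2-SVP raises the barrier, counted from the minimum at the reactant end of the path, by 4.7 kcal/mol; both barriers are in electronic energy in the gas phase. Likewise, set against B3LYP-D3(BJ)/def2-SVP, ωB97X-D/def2-SVP//B3LYP-D3(BJ)/def2-SVP raises the barrier, counted from the minimum at the reactant end of the path, by 4.2 kcal/mol; both barriers are in electronic energy in the gas phase. For the third, set against B3LYP-D3(BJ)/def2-SVP, PBE0-D3(BJ)/def2-SVP//B3LYP-D3(BJ)/def2-SVP moves the barrier, counted from the minimum at the reactant end of the path, by 0.7 kcal/mol: the two values count as about the same; both barriers are in electronic energy in the gas phase.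

That leaves where the step leads. The geometry's own method reports a 3.2 kcal/mol reaction energy in electronic energy between the minima at the two ends of the path at B3LYP-D3(BJ)/def2-SVP in the gas phase. The step ends with a 5.2 kcal/mol reaction energy in electronic energy between the minima at the two ends of the path at ωB97M-V/def2-TZVP//B3LYP-D3(BJ)/def2-SVP in the gas phase. The blind forecast of -5.0 kcal/mol for the reaction energy in electronic energy between the minima at the two ends of the path at ωB97M-V/def2-TZVP//B3LYP-D3(BJ)/def2-SVP in the gas phase lies 10.2 kcal/mol under the calculated value.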